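`C[C:4](=[NH:1])[O:8][CH2:7]/[CH:3]=[CH:5]/c1ccoc1`

A methyl group sits on C4 and a furan ring sits on C5 in the step as drawn, `C[C:4](=[NH:1])[O:8][CH2:7]/[CH:3]=[CH:5]/c1ccoc1>>C[C:4]([NH:1][C@@H:5](c1ccoc1)[CH:3]=[CH2:7])=[O:8]`. C4 also carries N1 through a double bond and O8 through a single bond. O8 leads to the methylene carbon C7, and C7 is joined to C3, which carries the double bond to C5. As drawn, from left to right, this step is a [3,3]-sigmatropic rearrangement of an allylic imidate to an amide (the Overman type). N1-C5 forms and O8-C7 breaks in the same step. C4-O8 rises to a double bond, and so does C7-C3, while N1-C4 and C3-C5 each drop to a single bond. The reacting atoms form a ring of six atoms at the transition state, a chair.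

The forecaster reasoned that the amide pair of a carbon-oxygen double bond and a carbon-nitrogen single bond should be worth much more than the imidate pair. It thought the lost conjugation between alkene and furan ring would trim that gain. The forecaster expected a clear release of energy on balance. The forecaster expected the furan ring on C5 to help the barrier by easing the partial positive charge on the allylic fragment. It judged that the lack of protonation or a catalyst would still keep the step from being easy.

Now to the height of the climb. Unless the sentence names something else, read every energy as electronic energy at ωB97M-V/def2-TZVP on geometries from B3LYP-D3(BJ)/def2-SVP in the gas phase and every barrier as measured from the reactant at its lowest located minimum. The calculation gives a barrier of 42.8 kcal/mol at ωB97M-V/def2-TZVP//B3LYP-D3(BJ)/def2-SVP in the gas phase, in electronic energy, above the reactant at its lowest located minimum. The blind forecast of 28.0 kcal/mol for the barrier in electronic energy above the reactant at its lowest located minimum at ωB97M-V/def2-TZVP//B3LYP-D3(BJ)/def2-SVP in the gas phase proved 14.8 kcal/mol too low.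

That figure is bare electronic energy, and the other kinds of energy come next. With zero-point energy the step shows a barrier of 41.1 kcal/mol at ωB97M-V/def2-TZVP//B3LYP-D3(BJ)/def2-SVP in the gas phase, in electronic energy with zero-point energy, above the reactant at its lowest located minimum. The enthalpy of activation is the heat content of the saddle point minus that of the reactant, with zero-point and thermal motion counted in. In enthalpy the step stands at a barrier of 40.9 kcal/mol at ωB97M-V/def2-TZVP//B3LYP-D3(BJ)/def2-SVP in the gas phase, in enthalpy, above the reactant at its lowest located minimum. Free energy comes next, with a barrier of 41.5 kcal/mol at ωB97M-V/def2-TZVP//B3LYP-D3(BJ)/def2-SVP in the gas phase, in free energy (low modes after Grimme, 1 M), above the reactant at its lowest located minimum.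

Keeping the structures and changing the method, one set of structures, the saddle point and the minima on both sides as optimised at B3LYP-D3(BJ)/def2-SVP, gives a barrier in electronic energy above the reactant at its lowest located minimum in the gas phase of 38.1 kcal/mol at B3LYP-D3(BJ)/def2-SVP, 36.7 kcal/mol at B3LYP-D3(BJ)/6-31G(d), 42.1 kcal/mol at PBE0-D3(BJ)/def2-SVP, 40.2 kcal/mol at PBE0-D3(BJ)/def2-TZVP and 42.8 kcal/mol at ωB97M-V/def2-TZVP.

Continuum solvent comes last. The barrier, counted from the reactant at its lowest located minimum, falls by 2.9 kcal/mol on the way from the gas phase into a conductor-like polarizable continuum model of acetonitrile, at B3LYP-D3(BJ)/def2-SVP, in electronic energy.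

That leaves where the step leads. The step ends with a -13.4 kcal/mol reaction energy at ωB97M-V/def2-TZVP//B3LYP-D3(BJ)/def2-SVP in the gas phase, in electronic energy, between the reactant and the product, each at its lowest located minimum. The blind forecast of -14.0 kcal/mol for the reaction energy in electronic energy between the reactant and the product, each at its lowest located minimum at ωB97M-V/def2-TZVP//B3LYP-D3(BJ)/def2-SVP in the gas phase proved 0.6 kcal/mol too low, which counts as a hit. The path itself has a -12.0 kcal/mol reaction energy at ωB97M-V/def2-TZVP//B3LYP-D3(BJ)/def2-SVP in the gas phase, in electronic energy, between the minima at the two ends of the path.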